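`Fc1cccc([C@@H:3]2[CH:8]=[CH:7][O:4]2)c1`

O4-C3 is the one bond that has to be broken in `Fc1cccc([C@@H:3]2[CH:8]=[CH:7][O:4]2)c1>>Fc1cccc(/[CH:3]=[CH:8]\[CH:7]=[O:4])c1`; every other change lies between atoms already bonded to each other. As drawn, from left to right, this step is a four-electron ring opening of a 2H-oxete. The reactant is a four-membered ring built from C3, C8, C7 and O4, with a double bond between C7 and C8 and with O4 as the only ring heteroatom. C3 is the saturated ring carbon: it is bonded to O4 and C8, carries one hydrogen and a meta-fluorophenyl group, and is a stereocentre with a defined configuration as drawn. C7 and C8 each carry one hydrogen. The product is an open-chain unsaturated aldehyde, in which O4 is the terminal carbonyl oxygen on C7. O4-C7 rises to a double bond. C7-C8 drops to a single bond. C8-C3 rises to a double bond, across which the aryl group on C3 and the aldehyde carbon C7 on C8 are drawn cis. C3, the stereocentre of the reactant, is an alkene carbon in the product. A reaction energy is the difference between the reactant and the product, each at its lowest located minimum; the geometries come from B3LYP-D3(BJ)/def2-SVP and stay the same at both levels; electronic energies in the gas phase are used throughout. This step's reaction energy is -30.4 kcal/mol at B3LYP-D3(BJ)/def2-SVP and -29.9 kcal/mol at B3LYP-D3(BJ)/def2-TZVP: the reaction energy shifts by +0.5 kcal/mol. Within the class, over 319 counted steps, the median shift is -0.9 kcal/mol and eight of ten fall between -1.8 kcal/mol and -0.1 kcal/mol; among those counted, this step lies over that span. On a further step of the class, the reaction energy at B3LYP-D3(BJ)/def2-TZVP is estimated as the one at B3LYP-D3(BJ)/def2-SVP less 0.9 kcal/mol, with a margin of 0.9 kcal/mol, as far as that span reaches from the median; the margin tells how well the one level can stand in for the other in this class, not how accurate either is. Worked on this step, -30.4 kcal/mol less 0.9 kcal/mol makes -31.3 kcal/mol, where B3LYP-D3(BJ)/def2-TZVP gives -29.9 kcal/mol; 1.4 kcal/mol apart, outside the margin. This step's reaction energy is better taken from ωB97M-V/def2-TZVP, which on the same geometries gives -22.2 kcal/mol.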